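`[CH2:3]=[N+:5]=[N-:1].Fc1c(F)c(F)c([C:7]#[CH:2])c(F)c1F>>Fc1c(F)c(F)c([C:7]2=[CH:2][N:1]=[N:5][CH2:3]2)c(F)c1F`

`[CH2:3]=[N+:5]=[N-:1].N#Cc1cccc([C:7]#[CH:2])c1>>N#Cc1cccc([C:7]2=[CH:2][N:1]=[N:5][CH2:3]2)c1`

Read from left to right, both reactions drawn here are of one class: each is a 1,3-dipolar cycloaddition of a diazo compound to an alkyne.

In the pentafluorophenyl member and the 3-cyanophenyl member alike, the diazo compound is diazomethane, a chain of three atoms: the methylene carbon C3, the central nitrogen N5 with a formal positive charge, and the terminal nitrogen N1 with a formal negative charge. The other partner is in both members a terminal alkyne, with C2 carrying a hydrogen and C7 carrying an aryl ring. The reacting atoms have the same labels in both members, and the bond changes are the same. Two bonds form: C3-C7 joins the methylene carbon to the substituted alkyne carbon, and N1-C2 joins the terminal nitrogen to the alkyne carbon that bears the hydrogen. No bond breaks as drawn; C3-N5 drops to a single bond and C7-C2 drops to a double bond. The one group that differs is the aryl ring on C7, which stands directly on an atom of the new C3-C7 bond. In the pentafluorophenyl member that ring has fluorine on all five of its remaining carbons. In the 3-cyanophenyl member it has one cyano group, meta to the ring carbon bonded to C7, and hydrogen on the four other carbons. Each product is a neutral five-membered ring of C3, C7, C2, N1 and N5, with a double bond between C7 and C2, another between N1 and N5, and C3 as a methylene carbon between N5 and C7.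

The level and the medium stay the same throughout: B3LYP-D3(BJ)/def2-SVP, in the gas phase; for either member a barrier is the height above the separated molecules; both kinds of energy rest on the geometries computed at B3LYP-D3(BJ)/def2-SVP, and the harmonic frequencies are computed there too; which barrier is the lower is said only for gaps over 1.0 kcal/mol; to get the zero-point-corrected energy, the harmonic vibrations' zero-point energy is added to the electronic energy. The pentafluorophenyl member comes to a barrier of 12.4 kcal/mol in electronic energy, the 3-cyanophenyl member to one of 14.0 kcal/mol; the gap is 1.6 kcal/mol, and the lower barrier is the pentafluorophenyl member's. For the pentafluorophenyl member the barrier in the zero-point-corrected energy is 13.8 kcal/mol, for the 3-cyanophenyl member it is 15.3 kcal/mol, a gap of 1.5 kcal/mol with the pentafluorophenyl member as the lower. The change from electronic energy to the zero-point-corrected energy moves the pentafluorophenyl member's barrier by +1.4 kcal/mol and the 3-cyanophenyl member's by +1.3 kcal/mol; with its sign, as the 3-cyanophenyl member's barrier less the pentafluorophenyl member's, the gap reads +1.6 kcal/mol and then +1.5 kcal/mol: a move of 0.1 kcal/mol. Among 327 counted pairs that 313 reactions of the class form, a barrier's move has a median size of 1.1 kcal/mol, a gap's move one of 0.2 kcal/mol, and eight of ten gaps move by no more than 0.3 kcal/mol; among the 226 pairs with a called gap in electronic energy the order is the same in the zero-point-corrected energy for 219, the other way round for none and too close to call for 7; this pair is among those counted. As for a further pair of this class, the gap in the zero-point-corrected energy is estimated as the gap in electronic energy, plus or minus 0.3 kcal/mol in eight cases of ten; a single barrier is another matter: its median move, 1.1 kcal/mol, is at least twice the gap's, 0.2 kcal/mol; none of these numbers says how accurate the harmonic treatment is. Here the gap moves by 0.1 kcal/mol and so lies within the 0.3 kcal/mol that eight of ten keep; and the order stands: the lower barrier is the pentafluorophenyl member's in electronic energy and in the zero-point-corrected energy.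

How often such an estimate holds was counted on some computed cases of the class; for further cases it may hold less often.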